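Student: When someone quotes the barrier of this cycloaddition, which number do they mean?

Start with the drawn structures, `CS(=O)(=O)[C:8]([CH:9]=[CH2:7])=[CH2:1].O=C/[CH:6]=[CH:5]/Cl>>CS(=O)(=O)[C:8]1=[CH:9][CH2:7][C@H:6](C=O)[C@@H:5](Cl)[CH2:1]1`. The four-carbon chain C1, C8, C9, C7 of `[CH2:7]=[CH:9][C:8](=[CH2:1])S(C)(=O)=O` carries a methylsulfonyl group on C8. In `O=C/[CH:6]=[CH:5]/Cl` the aldehyde group sits on C6 and the chlorine on C5. C7-C6 forms and C1-C5 forms, so a ring closes. C9-C8 rises to a double bond, while C7-C9, C8-C1 and C6-C5 each drop to a single bond. At the transition state the reacting atoms make a ring of six atoms, and its shape is endo.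

The forecaster reasoned that the sulfonyl group and the aldehyde group leave both partners electron-poor, so that the usual stabilisation between them should be weak. It reasoned that the chlorine on C5 would push the barrier up further. For the reaction energy the forecaster expected a strong release from turning two pi bonds into two sigma bonds. It thought that the sulfonyl group next to the remaining alkene would add some stability, while the enal's lost conjugation would cost some.

Now a convention is needed: barriers are counted from the separated molecules; unless something else is named they are given in electronic energy, in the gas phase, at ωB97M-V/def2-TZVP//B3LYP-D3(BJ)/def2-SVP. For this saddle point the calculation finds a 15.4 kcal/mol barrier in electronic energy above the separated molecules at ωB97M-V/def2-TZVP//B3LYP-D3(BJ)/def2-SVP in the gas phase. On that number, the blind forecast of 22.0 kcal/mol for the barrier in electronic energy above the separated molecules at ωB97M-V/def2-TZVP//B3LYP-D3(BJ)/def2-SVP in the gas phase lies 6.6 kcal/mol over the calculated value. The blind forecast of -35.0 kcal/mol for the reaction energy in electronic energy between the separate, relaxed molecules of the two sides at ωB97M-V/def2-TZVP//B3LYP-D3(BJ)/def2-SVP in the gas phase lies 15.8 kcal/mol over the calculated value.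

Next, walk through the kinds of energy. With zero-point energy included one has a 17.0 kcal/mol barrier in electronic energy with zero-point energy above the separated molecules at ωB97M-V/def2-TZVP//B3LYP-D3(BJ)/def2-SVP in the gas phase. The enthalpy version is a 16.3 kcal/mol barrier in enthalpy above the separated molecules at ωB97M-V/def2-TZVP//B3LYP-D3(BJ)/def2-SVP in the gas phase. The step to free energy is the one to watch: going from electronic energy to free energy (harmonic, 1 atm) at B3LYP-D3(BJ)/def2-SVP in the gas phase raises the barrier, counted from the separated molecules, by 14.8 kcal/mol. The resulting figure is a 30.1 kcal/mol barrier in free energy (harmonic, 1 atm) above the separated molecules at ωB97M-V/def2-TZVP//B3LYP-D3(BJ)/def2-SVP in the gas phase.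

The treatment of low modes after Grimme places each vibration's entropy between that of a harmonic oscillator and that of a free rotor, closer to the rotor the softer the vibration, and leaves zero-point energy and enthalpy harmonic. Applied to this step it yields a 31.1 kcal/mol barrier in free energy (low modes after Grimme, 1 atm) above the separated molecules at ωB97M-V/def2-TZVP//B3LYP-D3(BJ)/def2-SVP in the gas phase. Changing the standard state as well leads to a 29.2 kcal/mol barrier in free energy (low modes after Grimme, 1 M) above the separated molecules at ωB97M-V/def2-TZVP//B3LYP-D3(BJ)/def2-SVP in the gas phase.

Finally, the level of theory can be varied on the same geometries: with the saddle point and the minima on both sides kept as optimised at B3LYP-D3(BJ)/def2-SVP, the barrier in electronic energy above the separated molecules in the gas phase comes to 7.8 kcal/mol at B3LYP-D3(BJ)/def2-SVP, 11.0 kcal/mol at M06-2X/6-31G(d), 15.0 kcal/mol at M06-2X/def2-TZVP, 14.6 kcal/mol at ωB97X-D/6-311+G(d,p) and 15.4 kcal/mol at ωB97M-V/def2-TZVP.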